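`C[C:7]#[N+:4][O-:1].CC[C:3]#[C:9]C>>CC[c:3]1[c:7](C)[n:4][o:1][c:9]1C`

`CC(C)[C:7]#[N+:4][O-:1].CC[C:3]#[C:9]C>>CC[c:3]1[c:7](C(C)C)[n:4][o:1][c:9]1C`

The two reactions shown share their class: either one, taken from left to right as drawn, is a 1,3-dipolar cycloaddition of a nitrile oxide to an alkyne.

One group is changed between the two drawings: a methyl group in the methyl member, an isopropyl group in the isopropyl member. The left-hand side of each reaction holds two molecules. One is the nitrile oxide, a chain of C7, N4 and O1, with a triple bond between C7 and N4, a positive charge on N4 and a negative charge on O1. The other is the alkyne, the same molecule in both members, with its triple bond between C3 and C9, an ethyl group on C3 and a methyl group on C9. The right-hand side of each reaction holds one uncharged molecule, built on a five-membered ring of C3, C7, N4, O1 and C9. Two bonds are new there: C7-C3 and O1-C9. Both triple bonds are gone, and each of those two atom pairs stays joined by a ring bond. The changed group sits directly on C7, an atom whose bonds change. On the left-hand side, C7 is the carbon end of the nitrile oxide; on the right-hand side, it is the ring atom between N4 and C3.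

Either member's reaction energy is a difference between the separate, relaxed molecules of the two sides: right-hand side less left-hand side; which member has the lower, that is the more negative, reaction energy is said only for differences above 1.0 kcal/mol; the same structures, optimised at B3LYP-D3(BJ)/def2-SVP, are used for both kinds of energy, and the harmonic frequencies come from that level; neither the level nor the medium changes: each number is a reaction energy at B3LYP-D3(BJ)/def2-SVP in the gas phase; the conditions behind a free energy are an ideal gas at 1 atm for each molecule, and 298.15 K; a product that is one molecule has less free motion than the two reactants had, and only the free energy counts that loss of entropy.

Taken in electronic energy, the reaction energy is -79.3 kcal/mol in the methyl member's case and -79.6 kcal/mol in the isopropyl member's; the two differ by 0.3 kcal/mol: too close to call.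

In free energy the reaction energy of the methyl member is -61.3 kcal/mol and that of the isopropyl member -58.9 kcal/mol; the methyl member's reaction energy is the lower of the two, by 2.4 kcal/mol.

The difference, the isopropyl member's reaction energy less the methyl member's, is what a formal exchange would cost or give: the isopropyl member's reaction forwards together with the methyl member's backwards.

Between electronic energy and free energy the shifts in reaction energy are +18.0 kcal/mol for the methyl member, +20.7 kcal/mol for the isopropyl member; that takes the difference from -0.3 kcal/mol to +2.4 kcal/mol: a change of 2.7 kcal/mol.

For 245 counted pairs from 172 reactions of the class, a pair's difference changes by a median of 0.7 kcal/mol, against 17.8 kcal/mol for a reaction energy alone, both as sizes; in eight pairs out of ten the change is 1.3 kcal/mol or less; ranking is possible in electronic energy for 156 pairs: in free energy the ranking comes out the same in 143, opposite in none, too close to call in 13; the pairs counted for the class include this pair.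

If a further pair from the class is to be judged, carry the difference in electronic energy over unchanged; eight times out of ten the difference in free energy lies within 1.3 kcal/mol of that; in 143 of the 156 ranked pairs the lower member stays the same; for a single reaction energy the median shift is 17.8 kcal/mol: at least twice a difference's 0.7 kcal/mol; the 1.3 kcal/mol reflects how the differences scatter, not how accurate the harmonic treatment is.

For this pair the rule is off by 2.7 kcal/mol, a miss outside the 1.3 kcal/mol that covers eight pairs in ten; no ranking can be given in electronic energy; in free energy the methyl member is the lower.

How often such an estimate holds was counted on some computed cases of the class; for further cases it may hold less often.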